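`C/[C:8](=[N:9]\O)[NH:5][C:4](N)=O`

The ring in which the bonds change has four atoms at the saddle point, C4, N5, C8 and N9, and the step is drawn as `C/[C:8](=[N:9]\O)[NH:5][C:4](N)=O>>[H]/[N:5]=[C:8](\C)[N:9](O)[C:4](N)=O`. The steps classed with this one are steps that start from one molecule, taken from a public data set and computed anew; they share one pattern of bonds with it: a carbon-nitrogen bond forms, a carbon-nitrogen bond breaks, a carbon-nitrogen single bond becomes a double bond and a carbon-nitrogen double bond becomes a single bond. The sorting looks at the changing bonds and at which of them share an atom, at nothing beyond in the molecule; the members hold up to 9 non-hydrogen atoms. The reactant is one open-chain molecule in which N5 stands between two carbons, C8 and C4, and carries one hydrogen. C8 carries a methyl group and is bonded to N5 by a single bond and to N9 by a double bond. N9 carries a hydroxyl group and has no bond to C4 in the reactant. C4 is a carbonyl carbon with an amino group on it, and with N5 as its third partner it forms a urea unit at that end of the molecule. Four bonds change in the drawing. The new bond C4-N9 forms, joining the carbonyl carbon to the nitrogen that holds the hydroxyl group. The N5-C4 bond breaks. N5-C8 rises to a double bond, and C8-N9 drops to a single bond. The product is an isomer of the reactant: N5 is now an imine nitrogen bearing its hydrogen and C8, and N9 bears three groups, namely C8, the hydroxyl group and the carbonyl carbon C4. One level throughout, B3LYP-D3(BJ)/def2-SVP, gas phase, geometries and harmonic frequencies included; in this class one molecule passes through the saddle point; each barrier is taken from the minimum at the reactant end of the path. To the electronic barrier is added the change in zero-point energy, the energy that a molecule's vibrations keep even at absolute zero. For this step the calculation gives 54.6 kcal/mol in electronic energy and 52.5 kcal/mol with zero-point energy: its correction is -2.1 kcal/mol. 76 steps of the class are counted: their median correction is -2.2 kcal/mol, and four of five run from -3.1 kcal/mol to -1.5 kcal/mol; this step's correction lies inside that range. A margin of 0.9 kcal/mol around the electronic barrier less 2.2 kcal/mol took in at least four in five of these steps: keep it for a further step. Checked on this step itself: 52.4 kcal/mol from the rule, 52.5 kcal/mol from the calculation, a distance of 0.1 kcal/mol, inside the margin.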